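I have this step, `C=[C:8]=[CH2:4].C[CH2:6][CH3:3]>>C=[CH:8][CH3:4].C[CH:6]=[CH2:3]`: which bonds change, what barrier does it have in two kinds of calculation, and what do I allow for on a next step of its kind?

Two bonds have to form, C4-H3 and C8-H6, and two have to break, C3-H3 and C6-H6. A class means here the same pattern of bonds that form, break or change their order, between the same elements; its members are steps of two public data sets, computed anew. Now take the molecules one at a time. One partner is allene, a chain of three carbons joined by two double bonds. C8 is its central carbon and bears no hydrogen; it is double-bonded to C4, a methylene end, and to another methylene end that carries no label. The other partner is propane, a chain of three carbons joined by single bonds. C6 is its central carbon, bearing a methyl group, the methyl carbon C3 and two hydrogens, of which H6 is one. C3 stands at the end of the chain, and H3 is one of its three hydrogens. Every atom in the step is carbon or hydrogen, and neither molecule carries a formal charge.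

The two hydrogens leave neighbouring carbons of propane and arrive at neighbouring carbons of allene: H6 passes from C6 to C8, and H3 passes from C3 to C4. In the same step C6-C3 rises to a double bond and C4-C8 drops to a single bond. At the saddle point the reacting atoms form a ring of six atoms, running C4, H3, C3, C6, H6, C8 and back to C4. Two molecules of propene result. The one from allene has a new hydrogen on C8 and a methyl carbon at C4, and its double bond runs to the unlabelled methylene. The one from propane has its new double bond between C6 and C3, with C6 bearing the methyl group and one hydrogen, and C3 a methylene end.

Barriers from the separated molecules, in electronic energy, in the gas phase, on geometries optimised at B3LYP-D3(BJ)/def2-SVP. From B3LYP/def2-SVP to B3LYP-D3(BJ)/def2-SVP this step's barrier goes from 46.9 kcal/mol to 41.9 kcal/mol: by -5.0 kcal/mol. In its class, 71 steps computed alike, the same change comes to -5.7 kcal/mol in the median and to between -6.9 kcal/mol and -4.7 kcal/mol in eight of ten: this step lies inside that span. In eight of ten or more of these steps the class's median, added to the barrier at B3LYP/def2-SVP, gave the barrier at B3LYP-D3(BJ)/def2-SVP to within 1.2 kcal/mol: on a next step of the class computed alike allow for that much. For this step too the sum came within the allowance: 41.2 kcal/mol, 0.7 kcal/mol from its barrier at B3LYP-D3(BJ)/def2-SVP; with nothing added the two barriers lie 5.0 kcal/mol apart; this step is one of the 71 steps counted.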